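The groups at the reacting atoms can be read off the reaction as drawn, `N/[CH:4]=[CH:7]\[NH:6]O.[NH:1]=[CH2:8]>>N[CH:4]([CH2:8][NH2:1])/[CH:7]=[N:6]\O`: an amino group sits on C4, and N6, the nitrogen on C7, carries a hydroxyl group and the hydrogen H6. A class here gathers steps in which the same bonds change; in this step a carbon-carbon bond forms, a hydrogen-nitrogen bond forms, a hydrogen-nitrogen bond breaks, a carbon-nitrogen single bond becomes a double bond, a carbon-carbon double bond becomes a single bond and a carbon-nitrogen double bond becomes a single bond; its fellow members are steps that start from two molecules, from a public data set, recomputed here. The sorting looks at the changing bonds and at which of them share an atom, at nothing beyond in the molecules; the members hold up to 10 non-hydrogen atoms. One molecule is an alkene whose two carbons, C4 and C7, each bear one hydrogen. The other is methanimine, with two hydrogens on C8, one hydrogen on N1 and a double bond between those two atoms. C4-C8 forms and joins the two molecules at the amino-bearing alkene carbon and the imine carbon. N6-H6 breaks and N1-H6 forms, which places H6 on the imine nitrogen. C4-C7 drops to a single bond, C7-N6 rises to a double bond and C8-N1 drops to a single bond. At the saddle point the reacting atoms C4, C7, N6, H6, N1 and C8 form a ring of six atoms. The product has a new aminomethyl arm on C4, with C8 as its methylene carbon and N1 as its amino nitrogen, and C4 now bears the original amino group, this arm, C7 and one hydrogen. C7 and N6 now form an oxime unit, with one hydrogen on C7 and the hydroxyl group on N6. Both barriers are electronic energies in the gas phase, counted from the separated molecules, on geometries from B3LYP-D3(BJ)/def2-SVP. This step's barrier is 16.3 kcal/mol at B3LYP/def2-SVP and 10.6 kcal/mol at B3LYP-D3(BJ)/def2-SVP: it moves by -5.7 kcal/mol. Of its class 34 steps are computed alike: for them that move has a median of -7.0 kcal/mol, and eight of ten lie between -7.8 kcal/mol and -5.3 kcal/mol: this step lies inside that span. With the median of the class added, the barrier at B3LYP/def2-SVP met the one at B3LYP-D3(BJ)/def2-SVP within 1.7 kcal/mol in eight of ten or more of the counted steps; the same sum and allowance serve for a next step computed alike. This step itself: 16.3 kcal/mol at B3LYP/def2-SVP against 10.6 kcal/mol at B3LYP-D3(BJ)/def2-SVP, 5.7 kcal/mol apart; with the median added 9.3 kcal/mol, 1.3 kcal/mol apart: within the allowance. This step is itself among the 34 steps counted.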